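`O=C[C:4]([CH:1]=[CH2:2])=[CH2:3].C[C:9](c1ccccc1)=[S:7]>>C[C@:9]1(c2ccccc2)[CH2:3][C:4](C=O)=[CH:1][CH2:2][S:7]1`

`N#C[C:4]([CH:1]=[CH2:2])=[CH2:3].C[C:9](c1ccccc1)=[S:7]>>C[C@:9]1(c2ccccc2)[CH2:3][C:4](C#N)=[CH:1][CH2:2][S:7]1`

As drawn, from left to right, either reaction is a hetero-Diels-Alder reaction of a diene with a thiocarbonyl compound.

The formyl member and the cyano member share one thiocarbonyl partner, in which C9 carries a methyl group and a phenyl ring and is double-bonded to the sulfur atom S7. They also share the four-carbon frame of the diene: C3 is double-bonded to C4, C4 is singly bonded to C1, and C1 is double-bonded to C2. C3 and C2 are the methylene ends of this frame, and C4 and C1 are its inner carbons.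

In both reactions, two bonds form: C3-C9 and C2-S7. C9-S7, C3-C4 and C1-C2 each drop to a single bond, and C4-C1 rises to a double bond.

The one group that is changed stands on C4: a formyl group in the formyl member and a cyano group in the cyano member. C4 is an inner carbon of the diene and belongs to neither new bond. It is directly bonded to C3, one end of the new bond C3-C9, and it is separated from C2 by C1.

Each product is a six-membered ring of five carbons and one sulfur, running S7, C9, C3, C4, C1, C2. In this ring, C9 is a stereocentre bearing the methyl group and the phenyl ring, and C4 keeps the formyl or cyano group at the ring double bond C4-C1.

The level and the medium stay the same throughout: B3LYP-D3(BJ)/def2-SVP, in the gas phase; both members' barriers are counted from the separated molecules; gaps of 1.0 kcal/mol or less are left uncalled; the geometries come from B3LYP-D3(BJ)/def2-SVP for both kinds of energy, the harmonic frequencies from the same level; 298.15 K and 1 atm, ideal gas, are the conditions of the free energies; two freely moving molecules have become one body at the saddle point, which trades translation and rotation for vibration, and the free energy counts this trade where the electronic energy does not. In electronic energy the barrier is 3.9 kcal/mol for the formyl member and 6.2 kcal/mol for the cyano member; the gap is 2.3 kcal/mol, and the lower barrier is the formyl member's. In free energy one finds a barrier of 19.3 kcal/mol for the formyl member and of 21.2 kcal/mol for the cyano member; the gap is 1.9 kcal/mol, and the lower barrier is the formyl member's. From electronic energy to free energy the formyl member's barrier moves by +15.4 kcal/mol and the cyano member's by +15.0 kcal/mol; with its sign, as the cyano member's barrier less the formyl member's, the gap reads +2.3 kcal/mol and then +1.9 kcal/mol: a move of 0.4 kcal/mol. Over 80 counted pairs, made of 107 reactions of this class, by size, the median move is 14.8 kcal/mol for a barrier and 0.2 kcal/mol for a gap, and eight gaps of ten move by 0.6 kcal/mol or less; taken over the 57 pairs whose gap is called in electronic energy: the same order in free energy in 54, the other order in none, too close to call in 3; this pair is among those counted. Where a further pair of the class comes in, take the gap in electronic energy as the estimate of the gap in free energy, usually to within 0.6 kcal/mol; the barriers themselves move at least twice as far: 14.8 kcal/mol in the median against 0.2 kcal/mol; the 0.6 kcal/mol comes from the spread of the gaps' moves and says nothing of the error of the harmonic treatment. The gap of this pair moves by 0.4 kcal/mol, which lies within the 0.6 kcal/mol that covers eight cases of ten; the pair's order holds: the formyl member has the lower barrier in electronic energy and in free energy.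

How often such an estimate holds was counted on some computed cases of the class; for further cases it may hold less often.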